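Which bonds have to be made and broken, by atom label, in the step `CO[c:8]1nc[cH:9][n:5][n:7]1.COC(C)(C)[C:2]#[CH:6]>>COC(C)(C)[c:2]1[cH:9]cn[c:8](OC)[cH:6]1.[N:5]#[N:7]`?

The step drawn here, read from left to right, is a Diels-Alder reaction of a triazine or pyridazine with an alkyne in which dinitrogen leaves in the same kinetic step. From the saddle point the path followed at this level leads down to the aromatic ring and dinitrogen and passes the bicyclic adduct's geometry without stopping at a minimum.

Two bonds have to be made, C8-C6 and C9-C2, and two have to be broken, C8-N7 and N5-C9. The triazine `CO[c:8]1nc[cH:9][n:5][n:7]1` is a six-membered ring of three nitrogen atoms and three carbon atoms. N7 and N5 are neighbours in this ring; C8 stands next to N7 and C9 next to N5, and C8 and C9 lie across the ring from each other. C8 carries a methoxy group and no hydrogen, and its other ring neighbour is the unlabelled nitrogen. C9 carries one hydrogen, and its other ring neighbour is the unlabelled carbon, which also carries one hydrogen. The alkyne `[CH:6]#[C:2]C(C)(C)OC` has a terminal carbon, C6, with one hydrogen. C2, the other carbon of the triple bond, carries a carbon that bears two methyl groups and a methoxy group. The new bond C8-C6 joins the methoxy-bearing ring carbon to the hydrogen-bearing end of the alkyne, and the new bond C9-C2 joins the hydrogen-bearing ring carbon to the substituted end. The product `CO[c:8]1[cH:6][c:2](C(C)(C)OC)[cH:9]cn1` is a pyridine whose six-membered ring runs through C8, C6, C2, C9, the unlabelled carbon and the unlabelled nitrogen. C6, with its hydrogen, stands between the two substituted ring carbons, C8 and C2. The second product, `[N:5]#[N:7]`, is dinitrogen, made up of N5 and N7 with a triple bond between them.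

Reaction energies are differences between the separate, relaxed molecules of the two sides; both levels are run on one set of geometries, from B3LYP-D3(BJ)/def2-SVP; electronic energies in the gas phase are used throughout. At M06-2X/def2-TZVP this step's reaction energy is -100.5 kcal/mol; at ωB97M-V/def2-TZVP it is -101.5 kcal/mol, a shift of -1.0 kcal/mol. Within the class, over 296 counted steps, the median shift is -1.4 kcal/mol and eight of ten fall between -1.8 kcal/mol and -0.9 kcal/mol; among those counted, this step lies inside that span. With a further step of this class in hand, the estimate of the reaction energy at ωB97M-V/def2-TZVP is the value at M06-2X/def2-TZVP less 1.4 kcal/mol, give or take 0.5 kcal/mol, that span's farthest reach from its median; such a margin covers the move from one level to the other and says nothing of the error left at the second. For this step the rule yields -100.5 kcal/mol less 1.4 kcal/mol, that is -101.9 kcal/mol, against -101.5 kcal/mol at ωB97M-V/def2-TZVP, 0.4 kcal/mol away, inside the margin; if the 1.4 kcal/mol is left out, the gap comes to 1.0 kcal/mol.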